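`Cc1cc(-c2ccc(Cl)c(C(=O)N[CH2:7][C@:6]3([OH:2])[CH2:5][CH2:9][CH2:3][C:1]([CH3:4])([CH3:8])[CH2:10]3)c2)n[nH]1`

Start with what stays put on both sides of the step: every bond, the configuration at C6, and the whole aromatic end of the molecule. Here it is, with the same drawing serving for start and end: `Cc1cc(-c2ccc(Cl)c(C(=O)N[CH2:7][C@:6]3([OH:2])[CH2:5][CH2:9][CH2:3][C:1]([CH3:4])([CH3:8])[CH2:10]3)c2)n[nH]1`. At the far end sits a methylated pyrazole, attached to a chlorinated benzene ring. That benzene ring carries an amide, and the amide nitrogen leads through the methylene carbon C7 to C6. The moving part is the saturated carbon ring C6-C5-C9-C3-C1-C10, and everything beyond it just rides along.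

The motion is a cyclohexane ring passing out of its chair.

Now read the ring itself. C6 holds the hydroxyl oxygen O2 and the side arm through C7, while C1 holds the methyl groups C4 and C8. C10 lies between these fully substituted centres and is bonded to both. C5, C9 and C3 run round the other side as plain methylene carbons, with C5 on C6 and C3 on C1.

Both energies and geometries were computed with a neural network potential named OrbMol v2.

The drawing leaves a lot open. Which group on C6 points along the ring axis, and which points outward? What about the pair on C1? Is this chair the better of the available chairs? Which form does the ring reach when it leaves? Does the pucker change on the way up and at the end? And how high is the climb?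

In the chair, C7 on C6 is equatorial, O2 on C6 is axial, C8 on C1 is axial and C4 on C1 is equatorial. The path starts from this chair, which need not be the lower one. A chair stands at the start and a twist-boat at the end. The total pucker of the ring reads 0.56 Å at the transition state, against 0.56 Å in the chair and 0.74 Å in the twist-boat.

Values are gas-phase electronic energy, counted from the first minimum, save where noted.

The climb from the chair costs a barrier of 9.9 kcal/mol in electronic energy, alongside a barrier of 9.9 kcal/mol in free energy at 298 K, Grimme's treatment of low modes.

The path was traced from a single initial conformer.

Counted from the start, the final form is 5.0 kcal/mol higher in electronic energy.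

The potential approximates ωB97M-V/def2-TZVPD.

The free energy of the step at 298 K comes to 5.2 kcal/mol. That leaves 4.9 kcal/mol in electronic energy for the reverse step.

Other ways out of this chair, and the other chair, were not computed.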